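Where on its path does the saddle point of this step lie, and how does that place stand among the steps of its class?

At the reactant end of the path, before any bond has started to change, two separate molecules are present and no bond joins them. The step as drawn is `CC[C:3](C)=[N+:5]=[N-:7].O=C[CH:8]=[CH2:9]>>CC[C@:3]1(C)[N:5]=[N:7][CH2:9][C@H:8]1C=O`. The step drawn here, read from left to right, is a 1,3-dipolar cycloaddition of a diazo compound to an alkene.

One partner, `CC[C:3](C)=[N+:5]=[N-:7]`, is the diazo compound. Its carbon C3 carries a methyl group and an ethyl group, has no hydrogen, and is drawn with a double bond to N5. N5 bears the formal positive charge and is drawn with a double bond to N7, the end nitrogen, which bears the formal negative charge. The other partner, `[CH2:9]=[CH:8]C=O`, is the alkene, with its double bond between C8 and C9. C9 is a methylene end with no further group on it. C8 carries one hydrogen and an aldehyde group, joined to C8 through the aldehyde carbon.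

Two bonds form in this step. C3-C8 is a new bond that joins the carbon with the methyl and ethyl groups to the carbon with the aldehyde group. N7-C9 is a new bond that joins the end nitrogen to the methylene end. No bond breaks. C3-N5 drops to a single bond, and C8-C9 drops to a single bond. N5-N7 is drawn double on both sides of the arrow, and in the product neither N5 nor N7 bears a formal charge.

That product, `CC[C@:3]1(C)[N:5]=[N:7][CH2:9][C@H:8]1C=O`, has a ring that runs from C3 through N5, N7, C9 and C8 back to C3. In it C3 still carries its methyl and ethyl groups, and C8 still carries its hydrogen and its aldehyde group. C9 is now a methylene group between N7 and C8. C3 and C8 are both drawn with a defined configuration. At the saddle point the reacting atoms form a ring of five atoms, and the aldehyde's carbonyl group lies s-trans to the reacting C8-C9 double bond.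

Energies are electronic, at B3LYP-D3(BJ)/def2-SVP in the gas phase, counted from the complex of the two partners; how far a bond has come means the share made of its change in Wiberg bond order between the path's two ends. This step's barrier is 11.9 kcal/mol and its reaction energy -23.7 kcal/mol. The saddle point in numbers: C3-C8 2.33 Å (bond order 0.29) and N7-C9 2.09 Å (bond order 0.41). At the saddle point the two forming bonds have come 35% of their way on the mean; its class, 657 steps computed alike, has a median of 34%, with eight of ten from 27% to 39%: this step lies inside that span. Of these steps the half with a reaction energy of -23.3 kcal/mol or under has its saddle points at a median of 32%, the other half at 37%: in this class the bonds have come less far at the saddle points of the more downhill steps; this step is of the more downhill half. Three classes computed alike, in the order of their median reaction energies, each with that median and with the median of how far the bonds have come at its saddle points: 205 steps of the kind a 1,3-dipolar cycloaddition of a nitrile sulfide to an alkyne: -75.4 kcal/mol, 18%; this step's own class, 657 steps: -23.3 kcal/mol, 34%; 508 steps of the kind a [1,5]-sigmatropic hydrogen shift: -3.4 kcal/mol, 49%. Within 7 points of the median of this step's class: there lie eight of ten or more of its steps, and so much a next step of the class has to allow for; less far the more downhill that next step is. For steps of this kind the more reliable ωB97M-V/def2-TZVP puts the reaction energy about 8 kcal/mol lower than B3LYP-D3(BJ)/def2-SVP does, which would make it about -32 kcal/mol for this step. At ωB97M-V/def2-TZVP the median reaction energy for this step's class would be about -31 kcal/mol in place of -23.3 kcal/mol. At ωB97M-V/def2-TZVP the median reaction energy for the 1,3-dipolar cycloaddition of a nitrile sulfide to an alkyne would be about -83 kcal/mol in place of -75.4 kcal/mol.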